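The question: for the step `CC(=O)[C:1]#[N+:3][O-:7].C1CC[C:2](=[S:8])C1>>CC(=O)[C:1]1=[N:3][O:7][C:2]2(CCCC2)[S:8]1`, trace the path from the reactant end to the product end, and state where the transition state lies, how high the barrier is and what the step yields in energy.

Begin at the reactant end of the path, with the two partners `CC(=O)[C:1]#[N+:3][O-:7]` and `C1CC[C:2](=[S:8])C1`. In `CC(=O)[C:1]#[N+:3][O-:7]`, C1 carries the acetyl group and is joined by a triple bond to N3; N3 bears the positive formal charge and is joined by a single bond to O7, which bears the negative one. In `[S:8]=[C:2]1CCCC1`, C2 is a member of a five-membered carbon ring and is joined by a double bond to S8, and no atom bears a formal charge.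

The product `CC(=O)[C:1]1=[N:3][O:7][C:2]2(CCCC2)[S:8]1` holds a new five-membered ring made of C1, N3, O7, C2 and S8. C1 keeps the acetyl group and C2 stays in the carbon ring, so C2 is a spiro centre. The step drawn here, read from left to right, is a 1,3-dipolar cycloaddition of a nitrile oxide to a thiocarbonyl group.

Two bonds form, C1-S8 and O7-C2. S8-C2 drops to a single bond. C1-N3 is drawn triple on the left and double on the right. In the drawn product O7 is joined to both N3 and C2, S8 is joined to both C1 and C2, and N3 and O7 carry no formal charge.

Energies and bond orders now enter. What follows is electronic energy at B3LYP-D3(BJ)/def2-SVP in the gas phase wherever nothing else is named, with each barrier counted from the complex of the two partners. For the bonds, by bond order is meant the Wiberg bond order in the IAO basis, by charge the IAO charge. Along the path the bonds change in one stage.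

Where does the transition state lie? The transition state comes at 35% of the stretch of the path in which the bonds change. The atoms to look at there are C1, S8, O7 and C2, the ends of the two new bonds: at 35% of the stretch of the path in which the bonds change the electronic energy at B3LYP-D3(BJ)/def2-SVP in the gas phase is 8.4 kcal/mol above the complex of the two partners, with C1-S8 at 2.41 Å (bond order 0.30), O7-C2 at 2.40 Å (0.19).

How high is the barrier? The climb to this transition state comes out as an 8.4 kcal/mol barrier in electronic energy above the complex of the two partners at B3LYP-D3(BJ)/def2-SVP in the gas phase. Beside it stands a 10.6 kcal/mol barrier in electronic energy above the complex of the two partners at ωB97M-V/def2-TZVP//B3LYP-D3(BJ)/def2-SVP in the gas phase.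

How far have the bond changes come at the transition state? Judged by how far the bond changes have come at the transition state, 25% on average (under 40% early, over 60% late), the transition state is early; the per cent of the stretch says where it lies on the way, which is another measure.

On the product side of the saddle point the atoms to look at are again C1, S8, O7 and C2. At 74% of the stretch of the path in which the bonds change the electronic energy at B3LYP-D3(BJ)/def2-SVP in the gas phase is 7.0 kcal/mol below the complex of the two partners, with C1-S8 at 2.01 Å (bond order 0.82), O7-C2 at 1.92 Å (0.59).

At 74% of that stretch the path is not yet at its end: the energy there lies 21.0 kcal/mol above the minimum at the product end of the path. The calculation gives a -28.0 kcal/mol reaction energy in electronic energy between the minima at the two ends of the path at B3LYP-D3(BJ)/def2-SVP in the gas phase. B3LYP-D3(BJ)/def2-SVP puts this step's reaction energy too high: on the same geometries ωB97M-V/def2-TZVP gives -37.6 kcal/mol.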